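`[CH:7]#[N+:6][O-:3].O=C(OCc1ccccc1)[CH:8]=[CH2:4]`

Notes to self, nitrile oxide step. C7 carries only a hydrogen and has N6 as its neighbour. O3 sits on N6, with the formal negative charge on O3 and the positive one on N6. On the other partner the benzyl ester group stands on C8, and C4 is a bare methylene end. The reaction as drawn: `[CH:7]#[N+:6][O-:3].O=C(OCc1ccccc1)[CH:8]=[CH2:4]>>O=C(OCc1ccccc1)[C@@H:8]1[CH:7]=[N:6][O:3][CH2:4]1`. As drawn, from left to right, this step is a 1,3-dipolar cycloaddition of a nitrile oxide to an alkene. Two bonds form, C7-C8 and O3-C4, while C8-C4 drops to a single bond and C7-N6 drops from a triple to a double bond. The product has a five-membered ring made of C8, C7, N6, O3 and C4.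

The forecaster reasoned that the ester group would lower the vacant orbital energy of the alkene and speed the addition. The forecaster expected an easy climb for a small, unsubstituted nitrile oxide. The forecaster judged the exchange of two pi bonds for two new sigma bonds to be strongly exothermic. It reasoned that the lost conjugation between ester and alkene would cost some of that.

Now the height of the saddle point. Unless something else is named, an energy here is an electronic energy at ωB97M-V/def2-TZVP on geometries from B3LYP-D3(BJ)/def2-SVP in the gas phase, and a barrier is counted from the separated molecules. The calculation puts this step at a barrier in electronic energy above the separated molecules at ωB97M-V/def2-TZVP//B3LYP-D3(BJ)/def2-SVP in the gas phase that comes to 11.3 kcal/mol. The blind forecast of 12.0 kcal/mol for the barrier in electronic energy above the separated molecules at ωB97M-V/def2-TZVP//B3LYP-D3(BJ)/def2-SVP in the gas phase lies 0.7 kcal/mol over the calculated value and counts as a hit.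

Next, the kind of energy. Zero-point energy is the vibrational energy a molecule keeps even in its lowest state. With it included, the step has a barrier in electronic energy with zero-point energy above the separated molecules at ωB97M-V/def2-TZVP//B3LYP-D3(BJ)/def2-SVP in the gas phase that comes to 12.8 kcal/mol. Enthalpy gives a barrier in enthalpy above the separated molecules at ωB97M-V/def2-TZVP//B3LYP-D3(BJ)/def2-SVP in the gas phase that comes to 11.7 kcal/mol. Free energy brings a barrier in free energy (harmonic, 1 atm) above the separated molecules at ωB97M-V/def2-TZVP//B3LYP-D3(BJ)/def2-SVP in the gas phase that comes to 24.1 kcal/mol. Treating the low modes differently brings a barrier in free energy (low modes after Grimme, 1 atm) above the separated molecules at ωB97M-V/def2-TZVP//B3LYP-D3(BJ)/def2-SVP in the gas phase that comes to 24.7 kcal/mol. The other standard state brings a barrier in free energy (harmonic, 1 M) above the separated molecules at ωB97M-V/def2-TZVP//B3LYP-D3(BJ)/def2-SVP in the gas phase that comes to 22.2 kcal/mol. Both choices at once bring a barrier in free energy (low modes after Grimme, 1 M) above the separated molecules at ωB97M-V/def2-TZVP//B3LYP-D3(BJ)/def2-SVP in the gas phase that comes to 22.8 kcal/mol.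

Then the same geometries under other methods: with the saddle point and the minima on both sides kept as optimised at B3LYP-D3(BJ)/def2-SVP, the barrier in electronic energy above the separated molecules in the gas phase comes to 7.6 kcal/mol at B3LYP-D3(BJ)/def2-SVP, 9.9 kcal/mol at B3LYP-D3(BJ)/def2-TZVP, 9.9 kcal/mol at M06-2X/6-31G(d), 11.1 kcal/mol at ωB97X-D/def2-SVP and 11.3 kcal/mol at ωB97M-V/def2-TZVP. Now the step from the geometry's own method to each of the others. Set against B3LYP-D3(BJ)/def2-SVP, B3LYP-D3(BJ)/def2-TZVP//B3LYP-D3(BJ)/def2-SVP raises the barrier, counted from the separated molecules, by 2.3 kcal/mol, both in electronic energy in the gas phase. Next, set against B3LYP-D3(BJ)/def2-SVP, M06-2X/6-31G(d)//B3LYP-D3(BJ)/def2-SVP raises the barrier, counted from the separated molecules, by 2.3 kcal/mol, both in electronic energy in the gas phase. Last, set against B3LYP-D3(BJ)/def2-SVP, ωB97X-D/def2-SVP//B3LYP-D3(BJ)/def2-SVP raises the barrier, counted from the separated molecules, by 3.5 kcal/mol, both in electronic energy in the gas phase.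

Going from the gas phase to a conductor-like polarizable continuum model of acetonitrile at B3LYP-D3(BJ)/def2-SVP, in electronic energy, raises the barrier, counted from the separated molecules, by 2.5 kcal/mol, and going from the gas phase to the SMD (solvation model based on density) continuum model of acetonitrile at B3LYP-D3(BJ)/def2-SVP, in electronic energy, raises the barrier, counted from the separated molecules, by 1.4 kcal/mol. Going from the gas phase to a conductor-like polarizable continuum model of toluene at B3LYP-D3(BJ)/def2-SVP, in electronic energy, raises the barrier, counted from the separated molecules, by 1.3 kcal/mol, and going from the gas phase to the SMD (solvation model based on density) continuum model of toluene at B3LYP-D3(BJ)/def2-SVP, in electronic energy, moves the barrier, counted from the separated molecules, by 0.9 kcal/mol, which counts as about the same.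

Now where the step leads. The path ends with a reaction energy of -38.8 kcal/mol in electronic energy between the minima at the two ends of the path at ωB97M-V/def2-TZVP//B3LYP-D3(BJ)/def2-SVP in the gas phase. The same ends give a reaction energy of -31.4 kcal/mol in electronic energy between the minima at the two ends of the path at B3LYP-D3(BJ)/def2-SVP in the gas phase. The separate molecules give a reaction energy of -46.5 kcal/mol in electronic energy between the separate, relaxed molecules of the two sides at ωB97M-V/def2-TZVP//B3LYP-D3(BJ)/def2-SVP in the gas phase. The blind forecast of -46.0 kcal/mol for the reaction energy in electronic energy between the separate, relaxed molecules of the two sides at ωB97M-V/def2-TZVP//B3LYP-D3(BJ)/def2-SVP in the gas phase lies 0.5 kcal/mol over the calculated value and counts as a hit.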